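`C[C:7](C)([O:4]C[C:3](O)=[O:1])[CH3:5]`

Look at the drawing first. C7 is a quaternary carbon: it carries two plain methyl groups, a third methyl carbon, C5, with its hydrogen H5, and the ether oxygen O4. Past O4 comes a methylene group, and next to that the acid carbon C3, which bears a hydroxyl group and the carbonyl oxygen O1. So this is a tert-butyl ether with a carboxylic acid on a one-carbon tether.

The step as drawn is `C[C:7](C)([O:4]C[C:3](O)=[O:1])[CH3:5]>>C[C:7](C)=[CH2:5].O[C:3]1([OH:1])C[O:4]1`. Set the two sides next to each other and the changes can be read off. C7-O4 breaks and C5-H5 breaks. O1-H5 forms and C3-O4 forms. C3-O1 drops to a single bond and C7-C5 rises to a double bond. That leaves two molecules: the alkene `[CH2:5]=[C:7](C)C`, and `O[C:3]1([OH:1])C[O:4]1`, a three-membered ring with two hydroxyl groups on one carbon. The methylene group ends up as a member of that small ring, and the acid carbon goes from one hydroxyl group to two. At the transition state the reacting atoms form a ring of six atoms: H5, C5, C7, O4, C3 and O1. H5 has to cross from C5 to O1, and O4 has to swap C7 for C3.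

What would one guess from this alone? The forecaster reasoned that the fully substituted C7 would give up O4 easily and leave a well-stabilised tertiary cationic centre. It expected C7-O4 to change before O1-H5, with the proton only partly moved at the saddle point. It thought the closure of O4 onto C3 would come after the saddle point, once protonation at O1 had made C3 electrophilic. The forecaster pictured an elimination stage up to the saddle point and a separate ring-closing stage behind it: two stages through one transition state. The forecaster reasoned that the small ring would make the step strongly uphill, and it concluded that the transition state would sit late, close to the alkene plus a protonated acid fragment. The forecaster judged that the barrier would be the cost of such an ether elimination plus the extra cost of building the small ring.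

Now to the calculation, walking the atoms from the ether end of the path to the other end. Unless something else is named, an energy here is an electronic energy at B3LYP-D3(BJ)/def2-SVP in the gas phase, and a barrier is counted from the minimum at the reactant end of the path. The charges are IAO charges and the bond orders are of Wiberg's kind, in the IAO basis.

I keep the same four bonds in view at each stop: C3-O4, O1-H5, C5-H5 and C7-O4. On the way up, the question for me is where O4 stands between C7 and C3, and where H5 stands between C5 and O1. At 25% of the stretch of the path in which the bonds change the electronic energy at B3LYP-D3(BJ)/def2-SVP in the gas phase is 44.3 kcal/mol above the minimum at the reactant end of the path, with C3-O4 at 2.24 Å (bond order 0.08), O1-H5 at 1.67 Å (0.08), C5-H5 at 1.09 Å (0.83), C7-O4 at 2.00 Å (0.62).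

Then the top of the climb: where does it lie? The transition state comes at 50% of the stretch of the path in which the bonds change. The blind forecast that the transition state would be late does not hold: judged by how far the bond changes have come, the transition state is central.

How much does it cost to get there? The climb comes out as a barrier of 69.7 kcal/mol in electronic energy above the minimum at the reactant end of the path at B3LYP-D3(BJ)/def2-SVP in the gas phase. Beside that figure stands a barrier of 74.1 kcal/mol in electronic energy above the minimum at the reactant end of the path at ωB97M-V/def2-TZVP//B3LYP-D3(BJ)/def2-SVP in the gas phase. On the height of the climb, the blind forecast of 58.0 kcal/mol for the barrier in electronic energy above the minimum at the reactant end of the path at B3LYP-D3(BJ)/def2-SVP in the gas phase was 11.7 kcal/mol too low.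

Next comes the question any chemist asks of a step with this many bonds in play: do they go together or one after the other? The new bond between O4 and C3 is the one to hold against the others. Along the path C3-O4 lags behind C7-O4, and along the path C3-O4 lags behind O1-H5. Along the path C5-H5 and O1-H5 change together. Marked on the path, C7-O4 is half changed at 39% of the stretch of the path in which the bonds change, and C3-O4 is half changed at 74% of that stretch. The blind forecast that C7-O4 would change before O1-H5 along the path has the numbers leaning in its favour: on the way up they put C7-O4 ahead, though not by enough on every measure for a firm call. Seen over the whole path, the forecast that the path would run in two stages does not hold: the path runs in one stage.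

The place to look next is the descent beyond the transition state: where O4 stands against C3, and where H5 stands against C5. At 99% of the stretch of the path in which the bonds change the electronic energy at B3LYP-D3(BJ)/def2-SVP in the gas phase is 51.4 kcal/mol above the minimum at the reactant end of the path, with C3-O4 at 1.54 Å (bond order 0.77), O1-H5 at 0.98 Å (0.76), C5-H5 at 1.87 Å (0.07), C7-O4 at 2.74 Å (0.01). At 99% of that stretch the path is not yet at its end: the energy there lies 7.0 kcal/mol above the minimum at the product end of the path. The whole step carries a 44.4 kcal/mol reaction energy in electronic energy between the minima at the two ends of the path at B3LYP-D3(BJ)/def2-SVP in the gas phase.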